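Two molecules, `[N-:9]=[N+:3]=[O:7]` and `CC(C)(C)O[C:4](C)=[CH2:6]`, can combine in two ways, and both ways start from these same structures. The chain N9-N3-O7 carries a formal negative charge on N9 and a formal positive charge on N3, and its two ends are the atoms that must bond. The other molecule has one double bond, C4-C6: C6 is a methylene end, while C4 carries a methyl group and a tert-butoxy group. Each end of the chain must bond to one carbon of that double bond, and a five-membered ring closes. The fork lies in which end goes to which carbon.

On the substituted carbon at nitrogen path, `[N-:9]=[N+:3]=[O:7].CC(C)(C)O[C:4](C)=[CH2:6]>>CC(C)(C)O[C@:4]1(C)[N:9]=[N:3][O:7][CH2:6]1`, O7-C6 forms and N9-C4 forms, giving `CC(C)(C)O[C@@:4]1(C)[CH2:6][O:7][N:3]=[N:9]1`; its ring runs C4, N9, N3, O7, C6, and the substituted carbon C4 holds nitrogen and the tert-butoxy oxygen. On the substituted carbon at oxygen path, `[N-:9]=[N+:3]=[O:7].CC(C)(C)O[C:4](C)=[CH2:6]>>CC(C)(C)O[C@:4]1(C)[O:7][N:3]=[N:9][CH2:6]1`, O7-C4 forms and N9-C6 forms, giving `CC(C)(C)O[C@@:4]1(C)[CH2:6][N:9]=[N:3][O:7]1`; its ring runs C4, O7, N3, N9, C6, and C4 carries two oxygen atoms, O7 and the tert-butoxy oxygen. In both paths C4-C6 drops to a single bond and O7-N3 drops to a single bond. N3 sits between N9 and O7 in both rings and takes no new bond.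

Three questions stand open. What shape do the two transition states take? How high is each barrier over the common pair of separated molecules? And in what do the two saddle points differ once the barriers are known?

At both transition states the reacting atoms form a ring of five atoms, C4, C6, N9, N3 and O7. By bond order is meant the Wiberg bond order in the IAO basis, at B3LYP-D3(BJ)/def2-SVP. The saddle point that joins N9 to C4 and O7 to C6 shows lengths of 2.00 Å for O7-C6 and 2.06 Å for N9-C4 at the transition state of the substituted carbon at nitrogen path. In that structure, the two forming bonds have made 42% of their change in bond order on average. Turning to the other pairing, where N9 meets C6 and O7 meets C4, the optimised structure has lengths of 2.29 Å for O7-C4 and 1.96 Å for N9-C6 at the transition state of the substituted carbon at oxygen path. Here the two forming bonds have made 36% of their change in bond order on average.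

With both geometries in view, the energies come next. What follows is electronic energy at ωB97M-V/def2-TZVP on geometries from B3LYP-D3(BJ)/def2-SVP in the gas phase, with each barrier counted from the separated molecules, wherever nothing else is named. For the two barriers, going from the substituted carbon at oxygen path to the substituted carbon at nitrogen path raises the barrier in electronic energy above the separated molecules at ωB97M-V/def2-TZVP//B3LYP-D3(BJ)/def2-SVP in the gas phase by 6.6 kcal/mol, from 27.5 kcal/mol to 34.1 kcal/mol. The substituted carbon at oxygen path is favoured over the substituted carbon at nitrogen path, of the paths computed.

What sets the two transition states apart? Start with their position along the path: the transition state of the substituted carbon at nitrogen path is central, whereas the transition state of the substituted carbon at oxygen path is early. How evenly do the two forming bonds share the change at each saddle point? The synchronicity at the transition state of the substituted carbon at nitrogen path, 0.98, is larger than that at the transition state of the substituted carbon at oxygen path, 0.67. And which bond has come further on the path that pairs O7 with C4? N9-C6 is further along than O7-C4 at the transition state of the substituted carbon at oxygen path. Then the products: where does each ring lie relative to the starting molecules? The reaction energy in electronic energy between the separate, relaxed molecules of the two sides at ωB97M-V/def2-TZVP//B3LYP-D3(BJ)/def2-SVP in the gas phase on the substituted carbon at oxygen path, -14.7 kcal/mol, is lower than that on the substituted carbon at nitrogen path, -9.1 kcal/mol. A second pair of barrier values stands beside the first: the barrier in electronic energy above the separated molecules at B3LYP-D3(BJ)/def2-SVP in the gas phase on the substituted carbon at nitrogen path, 28.1 kcal/mol, is higher than that on the substituted carbon at oxygen path, 20.7 kcal/mol.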